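I start with the drawing. The left partner is `CC[C:9]#[N+:4][N-:2]C`. C9 carries an ethyl group and a triple bond to N4. N4 holds the formal plus charge. N2 holds the formal minus charge and a methyl group. The right partner is `OC[C:6]#[CH:7]`. C6 carries a hydroxymethyl group. C7 carries one hydrogen. C6 and C7 share a triple bond. Now the whole step as drawn: `CC[C:9]#[N+:4][N-:2]C.OC[C:6]#[CH:7]>>CC[c:9]1[n:4][n:2](C)[cH:7][c:6]1CO`. As drawn, from left to right, this step is a 1,3-dipolar cycloaddition of a nitrile imine to an alkyne.

I read the right side next. C9 is now bonded to C6, and N2 is now bonded to C7. Two bonds form, then: C9-C6 and N2-C7. I walk round the new ring: C9, N4, N2, C7, C6, and back to C9. The product holds a ring of five atoms. The left partner brings three of them and the right partner brings two. The ethyl group stays on C9, the methyl group on N2, the hydroxymethyl group on C6, and the hydrogen on C7. The oxygen stays in the side chain, outside the ring. The formal charges are gone from the drawing. C9-N4 and C6-C7 are drawn triple on the left and stand as ring bonds on the right. N4 and N2 stay bonded to each other.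

That is what the drawing tells me. The rest I take from the calculation, and I fix its terms now. By bond order is meant the Wiberg bond order in the IAO basis, by charge the IAO charge. In the same way, unless something else is named, barriers are counted from the complex of the two partners and given in electronic energy, in the gas phase, at B3LYP-D3(BJ)/def2-SVP.

I start along the path at the two pairs that must meet, C9 with C6 and N2 with C7. At 2% of the stretch of the path in which the bonds change, the electronic energy at B3LYP-D3(BJ)/def2-SVP in the gas phase is 4.9 kcal/mol above the complex of the two partners, with C9-C6 at 2.62 Å (bond order 0.08), N2-C7 at 2.60 Å (0.08).

Now I turn to the saddle point. Where does the transition state lie? The transition state comes at 20% of the stretch of the path in which the bonds change. How far have C9-C6 and N2-C7 moved in bond order there? The two forming bonds have made 15% of their change in bond order at the transition state, on average: by that measure (under 40% early, over 60% late) it is early; where it lies on the way, in per cent of the stretch, is another measure. How high is that transition state? The climb comes out as a 7.2 kcal/mol barrier at B3LYP-D3(BJ)/def2-SVP in the gas phase, in electronic energy, above the complex of the two partners, beside a 9.2 kcal/mol barrier at ωB97M-V/def2-TZVP//B3LYP-D3(BJ)/def2-SVP in the gas phase, in electronic energy, above the complex of the two partners. The path has a single stage.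

I return to C9, C6, N2 and C7. At 51% of the stretch of the path in which the bonds change, the electronic energy at B3LYP-D3(BJ)/def2-SVP in the gas phase is 16.0 kcal/mol below the complex of the two partners, with C9-C6 at 1.94 Å (bond order 0.73), N2-C7 at 1.95 Å (0.70). The point at 51% of that stretch is not the path's end: its energy stands 92.1 kcal/mol above the minimum at the product end of the path. The calculation gives a reaction energy of -108.1 kcal/mol at B3LYP-D3(BJ)/def2-SVP in the gas phase, in electronic energy, between the minima at the two ends of the path.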